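I start with what sits on the reacting atoms. `CC(C)C[C:9]#[N+:8][N-:5]/[C:1](C)=[N:7]/C1CC1>>CC(C)C[c:9]1[n:7](C2CC2)[c:1](C)[n:5][n:8]1` C9 carries an isobutyl group and a triple bond to N8. N7 carries a cyclopropyl group and a double bond to C1. C1 carries a methyl group and sits between N7 and N5. N8 bears the formal positive charge, N5 the formal negative one. That settles the atoms at the two ends of the chain: C9 and N7. The product holds a five-membered ring.

The step drawn here, read from left to right, is a ring closure of an N-imidoyl nitrile imine to a 4H-1,2,4-triazole.

I count one new bond: C9-N7. Now I set my questions. How long is C9-N7 at the saddle point? How far has it come? What has happened to the bonds along the chain? Does charge shift at the two ends? Is there an intermediate on the way? How high is the climb, and where does the step end?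

I take the new bond next. By bond order is meant the Wiberg bond order in the IAO basis, by charge the IAO charge, at B3LYP-D3(BJ)/def2-SVP. The saddle point has C9-N7 at 2.45 Å at the transition state and a C9-N7 bond order of 0.19. For the end of the path I note C9-N7 at 1.39 Å at the product end of the path. C9-N7 stands at 12% of its change in bond order at the transition state. This is an early transition state.

Now the chain. The calculation finds a C9-N8 bond order of 2.22 at the transition state, a C1-N7 bond order of 1.68 and an N5-C1 bond order of 1.16.

Then the charges on the two ends. I begin with C9 with a charge of 0.07 e at the reactant end of the path and N7 with a charge of -0.38 e. The saddle point has C9 with a charge of 0.12 e at the transition state and N7 with a charge of -0.35 e.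

Is there an intermediate? The path runs in one stage.

That leaves the energies. Unless something else is named, barriers are counted from the minimum at the reactant end of the path and given in free energy (low modes after Grimme, 1 atm), in the gas phase, at ωB97M-V/def2-TZVP//B3LYP-D3(BJ)/def2-SVP. The climb comes out as a barrier that comes to 4.6 kcal/mol in free energy (low modes after Grimme, 1 atm) above the minimum at the reactant end of the path at ωB97M-V/def2-TZVP//B3LYP-D3(BJ)/def2-SVP in the gas phase. The step closes with a reaction energy that comes to -52.5 kcal/mol in free energy (low modes after Grimme, 1 atm) between the minima at the two ends of the path at ωB97M-V/def2-TZVP//B3LYP-D3(BJ)/def2-SVP in the gas phase.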